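An amino group sits on a reacting carbon in each of the two molecules: `C/[CH:2]=[CH:9]\N.N[CH:7]=[O:5]>>C[CH:2]1[CH:7](N)[O:5][CH:9]1N`. The bonds that change in this step: a carbon-carbon bond forms, a carbon-oxygen bond forms, a carbon-carbon double bond becomes a single bond and a carbon-oxygen double bond becomes a single bond; the members of its class, steps that start from two molecules, drawn from a public data set and recomputed here, share this pattern. Of a structure only the changing bonds, and which of them have an atom in common, decide on membership; 10 non-hydrogen atoms is the largest member's size.

The alkene `C/[CH:2]=[CH:9]\N` has a chain of three carbons. C2 carries a methyl group and one hydrogen, C9 carries an amino group and one hydrogen, and the methyl and amino groups are drawn on the same side of the C9-C2 double bond. The other molecule, `N[CH:7]=[O:5]`, is formamide: C7 carries an amino group and one hydrogen, and O5 is the carbonyl oxygen. Two bonds form between the molecules. C2-C7 joins the methyl-bearing alkene carbon to the carbonyl carbon, and C9-O5 joins the amino-bearing alkene carbon to the carbonyl oxygen. C9-C2 drops to a single bond, and C7-O5 drops to a single bond. The product `C[CH:2]1[CH:7](N)[O:5][CH:9]1N` is an oxetane, a four-membered ring of C2, C7, O5 and C9 with oxygen as its one heteroatom. C7 and C9 each now hold an amino group, a hydrogen and the ring oxygen on one carbon, and C2 bears the methyl group and one hydrogen.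

Both barriers are electronic energies in the gas phase, counted from the separated molecules, on geometries from B3LYP-D3(BJ)/def2-SVP. At B3LYP-D3(BJ)/def2-SVP this step's barrier is 40.7 kcal/mol, at ωB97M-V/def2-TZVP 40.6 kcal/mol: a move by -0.1 kcal/mol. Of its class 193 steps are computed alike: for them that move has a median of +1.0 kcal/mol, and eight of ten lie between -0.5 kcal/mol and +3.1 kcal/mol: this step lies inside that span. The class's median move, +1.0 kcal/mol, is smaller than the allowance, so it is the allowance that counts; for a next step computed alike expect the barrier at ωB97M-V/def2-TZVP within 2.1 kcal/mol of its barrier at B3LYP-D3(BJ)/def2-SVP plus the class's median: of the steps counted, eight of ten or more bear that out. Left as it stands, this step's 40.7 kcal/mol at B3LYP-D3(BJ)/def2-SVP lies 0.1 kcal/mol from its barrier at ωB97M-V/def2-TZVP; once the median is added the distance is 1.1 kcal/mol (the sum: 41.7 kcal/mol): within the allowance; for this one step adding the median widens the miss. This step is itself among the 193 steps counted.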